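On seeing `c1cc(/[N:6]=[CH:4]/[CH:9]=[CH:7]\[CH3:1])ccn1>>c1cc([NH:6]/[CH:4]=[CH:9]\[CH:7]=[CH2:1])ccn1`, the forecaster thought of a cyclic array of N6, C4, C9, C7, C1 and the migrating H1 at the transition state. As drawn, from left to right, this step is a [1,5] sigmatropic shift of hydrogen from a methyl group, cis to the imine carbon and facing the lone pair of nitrogen, to the nitrogen of a 1-azadiene, giving a dienamine. In the reactant as drawn, C1 is the methyl carbon and is joined to C7, C7-C9 and C4-N6 are double bonds, and C9-C4 is a single bond. In the product as drawn, C1-C7 and C9-C4 are double bonds, C7-C9 and C4-N6 are single bonds, and the former H1 sits on N6, which also carries the pyridine ring. H1-C1 breaks and H1-N6 forms.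

The forecaster assumed that the reactant could reach the cyclic array with no additional conformational change. It reasoned that the barrier would arise from a hydrogen shared by two atoms still partly bonded to it, and that the array would have to flatten. The forecaster expected nitrogen as the receiving atom to lower the barrier somewhat relative to an all-carbon diene. It reasoned that nitrogen should accommodate its partial negative charge better at the transition state, and that the new nitrogen-hydrogen bond should be shorter and stronger than a carbon-hydrogen bond. The pyridyl group on N6 should pull electron density from nitrogen, and that pull should slightly weaken its ability to accept the hydrogen. The forecaster judged one value for the barrier to follow from the balance of these effects. The forecaster pictured H1-C1 and H1-N6 both stretched beyond their equilibrium lengths at the transition state, and it guessed a length for each. The forecaster expected the transition state to stand near the middle of the path.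

For the energies, here the level is ωB97X-D/def2-TZVP//B3LYP-D3(BJ)/def2-SVP in the gas phase, energies are told in electronic energy and a barrier is measured from the minimum at the reactant end of the path, save where something else is named. For this hydrogen transfer the calculation yields a 27.7 kcal/mol barrier at ωB97X-D/def2-TZVP//B3LYP-D3(BJ)/def2-SVP in the gas phase, in electronic energy, above the minimum at the reactant end of the path. The blind forecast of 33.0 kcal/mol for the barrier in electronic energy above the minimum at the reactant end of the path at ωB97X-D/def2-TZVP//B3LYP-D3(BJ)/def2-SVP in the gas phase proved 5.3 kcal/mol too high. Between the two ends, the step has a -0.5 kcal/mol reaction energy at ωB97X-D/def2-TZVP//B3LYP-D3(BJ)/def2-SVP in the gas phase, in electronic energy, between the minima at the two ends of the path.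

The geometry of the saddle point comes next. The bond that breaks starts from an H1-C1 distance of 1.10 Å at the reactant end of the path. The optimised saddle point has an H1-C1 distance of 1.39 Å at the transition state. The forecast of 1.38 Å for H1-C1 proved 0.01 Å too short, which counts as a hit. On the nitrogen side of the migrating hydrogen, the product has an H1-N6 distance of 1.02 Å at the product end of the path. The saddle point has an H1-N6 distance of 1.35 Å at the transition state. The forecast of 1.32 Å for H1-N6 proved 0.03 Å too short, which counts as a hit.

How far have the bonds come at this point? By bond order is meant the Wiberg bond order in the IAO basis, by charge the IAO charge, at B3LYP-D3(BJ)/def2-SVP. Around the migrating hydrogen the computed structure carries an H1-C1 bond order of 0.46 at the transition state and an H1-N6 bond order of 0.43. H1-C1 has made 52% of its change in bond order, and H1-N6 has made 48% of its change in bond order. On average the two forming and breaking bonds stand at 50% of their change in bond order. Along the chain the same structure has a C1-C7 bond order of 1.36 beside a C7-C9 bond order of 1.46. Toward nitrogen it has a C9-C4 bond order of 1.37 beside a C4-N6 bond order of 1.48. The saddle point also has a synchronicity of 0.96 at the transition state. Along the path the bonds change in one stage. For its place on the path, the blind forecast that the transition state would be central holds: the transition state is central.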